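What actually happens in this step, and how high is its barrier?

Look at the groups around the reacting atoms, in the reaction as drawn: `CC(=O)c1cc[c:2]([O:7]/[C:4](C)=[N:5]/C)cc1>>CC(=O)c1cc[c:2]([N:5](C)[C:4](C)=[O:7])cc1`. On the left, C2 is a carbon of a benzene ring, and an acetyl group stands para to it on that ring. C2 bears O7. O7 is joined to C4, which carries a methyl group and a double bond to N5. N5 carries a methyl group of its own. Read along the chain, the atoms run C2, O7, C4, N5, and N5 stands three bonds from C2, with no bond to the ring in this structure.

Now take the right-hand structure. C2 bears N5, and O7 has no bond to the ring. N5 carries its methyl group and C4, and C4 carries its methyl group and a double bond to O7. With O7 and N5 on it, C4 is now the carbon of an amide group. The acetyl group appears unchanged on both sides.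

Count the atoms and you find the same set in both structures, so this is an isomerisation: nothing enters and nothing leaves. C2 exchanges O7 for N5 as its partner, and C4 keeps both of its neighbours, with the double bond moved from N5 to O7. How high is the saddle point on the way from one structure to the other?

Each number in a solvent rests on single points at the gas-phase geometries, in electronic energy at B3LYP-D3(BJ)/def2-SVP, and is set against the gas phase; the barrier is counted from the minimum at the reactant end of the path; up to 0.5 kcal/mol counts as about the same. The calculation finds a barrier of 37.1 kcal/mol in the gas phase. The conductor-like model lowers the barrier by 4.4 kcal/mol in acetonitrile and lowers it by 2.3 kcal/mol in toluene. SMD lowers the barrier by 4.7 kcal/mol in acetonitrile and lowers it by 2.7 kcal/mol in toluene. For each solvent the two continuum models, the conductor-like one and SMD, give barriers within 0.5 kcal/mol of each other. The charges are IAO charges. The labelled atoms are the ring carbon C2, the oxygen O7, the carbon C4 and the nitrogen N5: at C2 the bond C2-N5 forms and the bond C2-O7 breaks, and at C4 the bond O7-C4 rises to a double bond and the bond C4-N5 drops to a single bond. Signs aside, the labelled atoms bear about as much charge at the transition state as at the reactant end of the path. Of every 100 steps computed alike whose labelled atoms bear about as much charge, signs aside, at the transition state, acetonitrile in the conductor-like model lowers the barrier in 46, leaves it about the same in 36 and raises it in 18: this step is one of the 46 with the lower barrier; in SMD acetonitrile lowers this step's barrier.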